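`C/[CH:5]=[CH:4]/[CH:7]=[CH:2]/CO.FC(F)[CH:8]=[O:9]`

Both reactions join the same aldehyde, with a difluoromethyl group on its carbonyl carbon C8, to a diene with a methyl group on its end C5. The hydroxymethyl member is drawn as `C/[CH:5]=[CH:4]/[CH:7]=[CH:2]/CO.FC(F)[CH:8]=[O:9]>>C[C@@H:5]1[CH:4]=[CH:7][C@H:2](CO)[O:9][C@H:8]1C(F)F`. The methoxy member is drawn as `CO/[CH:2]=[CH:7]/[CH:4]=[CH:5]/C.FC(F)[CH:8]=[O:9]>>CO[C@H:2]1[CH:7]=[CH:4][C@@H:5](C)[C@H:8](C(F)F)[O:9]1`. Only the group on the other diene end, C2, differs. C2 is itself a reacting atom. The methoxy oxygen is bound to it directly, while the hydroxymethyl oxygen stands one carbon away from it. In both members C5-C8 and C2-O9 form and close a ring of six atoms. In the same step C4-C7 rises to a double bond, C5-C4 and C7-C2 drop to single bonds, and C8-O9 drops to a single bond.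

What should the change do to the barrier? The forecaster reasoned that a methoxy oxygen on C2 would donate into the diene and push electron density to C5. It argued that this would help C5 attack C8 and make C2 the natural partner for O9. It reasoned that two oxygens sharing C2 would give the forming carbon-oxygen bond extra stabilization. The hydroxymethyl oxygen was thought to be unable to donate into the diene. The forecaster judged that group to be a nearly neutral alkyl substituent. The forecaster concluded that the methoxy member would have the lower barrier and guessed a definite size for the gap.

Here the level is ωB97M-V/def2-TZVP//B3LYP-D3(BJ)/def2-SVP in the gas phase, energies are told in electronic energy and a barrier is measured from the separated molecules, save where something else is named. Each member's transition state is the exo one; the endo paths are not compared here. On the direction of the effect, the blind forecast that the methoxy member would have the lower barrier holds: the barrier in electronic energy above the separated molecules at ωB97M-V/def2-TZVP//B3LYP-D3(BJ)/def2-SVP in the gas phase for the hydroxymethyl member, 17.2 kcal/mol, is higher than that for the methoxy member, 15.2 kcal/mol. The blind forecast of 5.0 kcal/mol for the gap by which the methoxy member would lie below the other, both barriers taken in electronic energy above the separated molecules at ωB97M-V/def2-TZVP//B3LYP-D3(BJ)/def2-SVP in the gas phase, came out 3.0 kcal/mol too large. In the calculation, the barrier in electronic energy above the separated molecules at ωB97M-V/def2-TZVP//B3LYP-D3(BJ)/def2-SVP in the gas phase of the hydroxymethyl member lies 2.0 kcal/mol above that of the methoxy member.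

What do the two transition states look like at the changed atom? Bond orders are Wiberg bond orders in the IAO basis, at B3LYP-D3(BJ)/def2-SVP. The bond to ask about at C2 is C2-O9, and the optimised structures have lengths of 2.05 Å for C5-C8 and 2.13 Å for C2-O9 at the transition state of the methoxy member and lengths of 2.09 Å for C5-C8 and 2.10 Å for C2-O9 at the transition state of the hydroxymethyl member. The two members are about the same in the C2-O9 distance, the share of its change in bond order that C5-C8 has made and the share of its change in bond order that C2-O9 has made, all at the transition state.

Which bond comes next? The one at the opposite end of the diene is C5-C8. C5-C8 at the transition state of the hydroxymethyl member, 2.09 Å, is longer than that bond at the transition state of the methoxy member, 2.05 Å. Within the methoxy member, at the transition state of the methoxy member, C5-C8 is further along than C2-O9. For the place on the path, the transition state is early in both members.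

Where does the step end? Both members end in the ring drawn above. The reaction energy in electronic energy between the separate, relaxed molecules of the two sides at ωB97M-V/def2-TZVP//B3LYP-D3(BJ)/def2-SVP in the gas phase for the hydroxymethyl member, -33.4 kcal/mol, is higher than that for the methoxy member, -36.4 kcal/mol.

One more pair of barriers remains. The barrier in electronic energy above the separated molecules at B3LYP-D3(BJ)/def2-SVP in the gas phase for the methoxy member, 8.1 kcal/mol, and that for the hydroxymethyl member, 8.5 kcal/mol, are about the same.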